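This molecule is built from a benzene ring fused to a five-membered sulfur ring, and that fused pair is joined by a single bond to a separate benzene ring carrying a row of methoxy groups. Here it is: `c12[s:1][c:6]([c:2]([CH2:3]N)c2cccc1)-[c:9]1[cH:8]cc(c(OC)[c:7]1[O:4]C)OC`. The moving part is the bond C6-C9, with C6 belonging to the sulfur ring and C9 to the methoxy-bearing benzene ring. The neural network potential OrbMol v2 produced both energies and geometries. The amine nitrogen hangs from the methylene carbon on C2, and O4 on C7 carries a methyl group. The motion is a rotation around the bond linking two aromatic rings, through the flat form. Of the four atoms beside the axis, S1 is bare, C2 bears a methylene carbon, C8 bears a hydrogen and C7 bears a methoxy group. In the flat form C2 lines up with C8, and S1 with C7. A second flat form, C2 beside C7, was left out.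

The forecaster started from the passage in which the aminomethyl group stays away from the methoxy group on C7, and judged it the easier of the two flat routes, with the outward splay of the five-membered ring opening the gap on the C2 side and keeping the press of the methylene group and H3 against H8 moderate. At the other edge it weighed a little lone-pair repulsion between S1 and O4 against some weak sulfur–oxygen attraction and the conjugation gained in the flat form. It also reasoned that the methoxy group on C7, hemmed in by its neighbouring methoxy group, probably sat out of the ring plane and could not relax easily, which added some cost. The start looked stabilised too, with the amine leaning toward O4 or the benzene face in a weak hydrogen bond that had to break on the way to the flat form. Adding these up, the forecaster settled on a moderate barrier and a strongly twisted minimum, set by the ortho crowding and the amine contact.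

Now for the calculation itself. The potential stands in for ωB97M-V/def2-TZVPD. The path runs from the first minimum through the transition state to the second minimum. Gas-phase electronic energy is meant, counted from the starting form. Going forward, the molecule makes a climb of 5.9 kcal/mol to the saddle point. The path started from one initial conformer. On the barrier the forecaster said 6.0 kcal/mol, which is 0.1 kcal/mol too high.

Next comes the geometry along the path, read one atom set at a time. In the first minimum the twist of one ring against the other is about 50°, at the saddle point 8°, in the second minimum about 70°. At the transition state the torsion C2-C6-C9-C7 comes to 173°. On the twist at the start the forecaster gave 58°, which is about 8° too wide. Now the contacts at the two edges of the transition state. On the edge where C2 faces C8, the closest contact at the saddle point is H3···H8 at 1.86 Å. Where S1 passes C7, S1···O4 closes to 2.64 Å in the transition state. Then the hinge atoms. C6-C9 stays at 1.48 Å throughout. The angle C6-C9-C8 moves from 120° through 122° in the transition state to 121°. Finally, the two minima compared on energy. End minus start is 0.2 kcal/mol, too little to call one the lower.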